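The bonds at stake can be read off the reaction as drawn, `c1csc(/[CH:3]=[CH:5]/[CH:7]=[CH2:4])c1.C/[CH:6]=[CH:9]\C=O>>C[C@@H:6]1[CH2:4][CH:7]=[CH:5][C@@H:3](c2cccs2)[C@@H:9]1C=O`. Two bonds form, C4-C6 and C3-C9, and the drawing shows none that breaks outright. C3 is the carbon that carries the thiophene ring, and C4 is the methylene end of the chain; C6 carries the methyl group, and C9 carries the formyl group. The double bonds shift as well: C5-C3 drops to a single bond, C4-C7 drops to a single bond, and C6-C9 drops to a single bond, while C7-C5 rises to a double bond. The product therefore holds a new six-membered carbon ring, with one double bond between C5 and C7. As drawn, from left to right, this step is a Diels-Alder reaction.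

The saddle point of this step is exo, with the formyl C=O s-cis to the C6-C9 double bond, and its reacting atoms form a ring of six atoms. It and the minima on both sides were optimised at B3LYP-D3(BJ)/def2-SVP in the gas phase, and every other level named below is a single point on those geometries. Two questions are open. How high is the barrier at each level? And how far does the number differ when the dispersion term is left out, or when the basis set is exchanged? Unless the sentence names something else, read every energy as electronic energy at B3LYP-D3(BJ)/def2-SVP in the gas phase and every barrier as measured from the separated molecules.

The shifts come ahead of the barriers themselves, one functional after the other and one basis set after the other. The opening comparison is with a level that carries no dispersion term and has another basis set. With B3LYP-D3(BJ)/def2-SVP as the reference, B3LYP/6-31G(d)//B3LYP-D3(BJ)/def2-SVP gives a barrier, counted from the separated molecules, that is 10.3 kcal/mol higher, in electronic energy in the gas phase. The dispersion term alone, with the basis set left unchanged, has an entry of its own. At B3LYP-D3(BJ)/def2-SVP, in electronic energy, the D3(BJ) dispersion term lowers the barrier, counted from the separated molecules, by 11.2 kcal/mol. Now the dispersion term stays in place and only the basis set is exchanged. With B3LYP-D3(BJ)/def2-SVP as the reference, B3LYP-D3(BJ)/6-31G(d)//B3LYP-D3(BJ)/def2-SVP moves the barrier, counted from the separated molecules, by no more than 0.9 kcal/mol, in electronic energy in the gas phase: the two values count as about the same. One further basis set remains. With B3LYP-D3(BJ)/def2-SVP as the reference, B3LYP-D3(BJ)/def2-TZVP//B3LYP-D3(BJ)/def2-SVP gives a barrier, counted from the separated molecules, that is 3.2 kcal/mol higher, in electronic energy in the gas phase.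

What, then, are the barriers, taken in that same order? The starting value is a barrier of 10.9 kcal/mol above the separated molecules, in electronic energy at B3LYP-D3(BJ)/def2-SVP in the gas phase. Next comes a barrier of 21.2 kcal/mol above the separated molecules, in electronic energy at B3LYP/6-31G(d)//B3LYP-D3(BJ)/def2-SVP in the gas phase. The calculation then arrives at a barrier of 22.1 kcal/mol above the separated molecules, in electronic energy at B3LYP/def2-SVP//B3LYP-D3(BJ)/def2-SVP in the gas phase. The fourth value is a barrier of 10.0 kcal/mol above the separated molecules, in electronic energy at B3LYP-D3(BJ)/6-31G(d)//B3LYP-D3(BJ)/def2-SVP in the gas phase. The series closes with a barrier of 14.1 kcal/mol above the separated molecules, in electronic energy at B3LYP-D3(BJ)/def2-TZVP//B3LYP-D3(BJ)/def2-SVP in the gas phase.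

There remain the two ends of the path, the separated molecules and the ring product, taken through the levels once again. The series opens with a reaction energy that comes to -36.3 kcal/mol between the separate, relaxed molecules of the two sides, in electronic energy at B3LYP-D3(BJ)/def2-SVP in the gas phase. Next stands a reaction energy that comes to -24.7 kcal/mol between the separate, relaxed molecules of the two sides, in electronic energy at B3LYP/6-31G(d)//B3LYP-D3(BJ)/def2-SVP in the gas phase. The third level yields a reaction energy that comes to -24.6 kcal/mol between the separate, relaxed molecules of the two sides, in electronic energy at B3LYP/def2-SVP//B3LYP-D3(BJ)/def2-SVP in the gas phase. After it comes a reaction energy that comes to -36.4 kcal/mol between the separate, relaxed molecules of the two sides, in electronic energy at B3LYP-D3(BJ)/6-31G(d)//B3LYP-D3(BJ)/def2-SVP in the gas phase. The computed series ends with a reaction energy that comes to -29.1 kcal/mol between the separate, relaxed molecules of the two sides, in electronic energy at B3LYP-D3(BJ)/def2-TZVP//B3LYP-D3(BJ)/def2-SVP in the gas phase. Outside that comparison, for steps much like this one the more reliable ωB97M-V/def2-TZVP puts the reaction energy about 13 kcal/mol lower than B3LYP-D3(BJ)/def2-TZVP does, which would make it about -42 kcal/mol for this step. ωB97M-V/def2-TZVP also gives this step a barrier of 18.0 kcal/mol.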